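`O=[S:1]1(=O)[CH2:8][CH:4]=[CH:9][C@H:5]1C1CCCC1>>O=[S:1]=O.C1CCC(/[CH:5]=[CH:9]/[CH:4]=[CH2:8])C1`

`O=[S:1]1(=O)[CH2:8][CH:4]=[CH:9][C@H:5]1c1ccc(Br)cc1>>O=[S:1]=O.Brc1ccc(/[CH:5]=[CH:9]/[CH:4]=[CH2:8])cc1`

The pair shown is made of two reactions of a single class: from left to right as drawn, a cheletropic loss of sulfur dioxide from a 3-sulfolene to a diene each time.

The one change between the two reactions is the group on C5: a cyclopentyl group in the cyclopentyl member, a 4-bromophenyl group in the 4-bromophenyl member. On the left-hand side of each reaction stands one molecule, a five-membered ring of one sulfur atom and four carbon atoms, with two oxygen atoms on the sulfur. The ring atoms, in sequence, are S1, C8, C4, C9 and C5, with C5 bonded to S1; C8 is a methylene carbon, and C5 carries one hydrogen and the varied group. On the right-hand side stand two molecules: sulfur dioxide, which holds S1, and an open-chain diene, which holds the four ring carbons. Two bonds of the left-hand side are gone, C8-S1 and C5-S1. C8-C4 rises to a double bond, C9-C5 rises to a double bond, and C4-C9 drops to a single bond. The varied group sits directly on C5, an atom whose bonds change, on both sides: on the left-hand side C5 links it to S1, and on the right-hand side C5 is the diene carbon that bears it, at the end opposite the methylene end C8. In the 4-bromophenyl member the bromine stands further off, at the ring position opposite the one bonded to C5.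

A difference of 1.0 kcal/mol or less is too close to call; above that, the lower reaction energy is the more negative or less positive one; the four reaction energies are electronic energies, computed for the gas phase; at neither level is a structure relaxed again: reactants and products stand as optimised at B3LYP-D3(BJ)/def2-SVP; for both members the reaction energy is taken between the separate, relaxed molecules of the two sides, right-hand side less left-hand side. The cyclopentyl member's reaction energy at M06-2X/def2-TZVP amounts to 15.6 kcal/mol, the 4-bromophenyl member's to 12.1 kcal/mol; the 4-bromophenyl member's reaction energy is the lower of the two, by 3.5 kcal/mol. At ωB97M-V/def2-TZVP the reaction energy of the cyclopentyl member is 16.2 kcal/mol and that of the 4-bromophenyl member 13.6 kcal/mol: the 4-bromophenyl member is lower in reaction energy by 2.6 kcal/mol. The difference, the 4-bromophenyl member's reaction energy less the cyclopentyl member's, is what a formal exchange would cost or give: the 4-bromophenyl member's reaction forwards together with the cyclopentyl member's backwards. Putting ωB97M-V/def2-TZVP in place of M06-2X/def2-TZVP shifts the cyclopentyl member's reaction energy by +0.6 kcal/mol and the 4-bromophenyl member's by +1.5 kcal/mol; with its sign, the difference is -3.5 kcal/mol before and -2.6 kcal/mol after the change, 0.9 kcal/mol apart. For 397 pairs from 293 reactions of the class, one reaction energy shifts by 0.9 kcal/mol and a pair's difference by 0.2 kcal/mol (median sizes); in eight pairs out of ten the difference changes by 0.5 kcal/mol at most; a lower member is named at M06-2X/def2-TZVP in 300 pairs; at ωB97M-V/def2-TZVP that member stays lower in 285, gives way in none, and the call is too close in 15; this pair is part of that count. Looking ahead to the next pair of this class, take the difference at ωB97M-V/def2-TZVP to be its value at M06-2X/def2-TZVP: within 0.5 kcal/mol of that value eight times out of ten; the ranking is kept in 285 of 300 ranked pairs; for a single reaction energy the median shift is 0.9 kcal/mol, two times the difference's 0.2 kcal/mol or more; the 0.5 kcal/mol reflects how the differences scatter, not how accurate either level is. For this pair the rule is off by 0.9 kcal/mol, a miss outside the 0.5 kcal/mol that covers eight pairs in ten; the 4-bromophenyl member stays the lower member, at M06-2X/def2-TZVP and at ωB97M-V/def2-TZVP.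

How often such an estimate holds was counted on some computed cases of the class; for further cases it may hold less often.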